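`c1cc[c:5]([N+:1]#[C-:4])c(-c2ccoc2)c1>>c1cc[c:5]([C:4]#[N:1])c(-c2ccoc2)c1`

`c1ccc(-c2cccc[c:5]2[N+:1]#[C-:4])cc1>>c1ccc(-c2cccc[c:5]2[C:4]#[N:1])cc1`

The two reactions drawn here belong to one class: read from left to right, each is a rearrangement of an isocyanide to a nitrile.

Both reactions start from a benzene ring that carries an isocyano group on C5. In that group N1 sits on the ring and C4 is the end atom, joined to N1 by a triple bond; as drawn, N1 bears a formal plus charge and C4 a formal minus charge. In the 3-furyl member and the phenyl member alike, the C5-C4 bond forms and the C5-N1 bond breaks. C4 and N1 stay joined by their triple bond throughout, and C5 ends up holding carbon where it held nitrogen. The one group that differs stands on the ring carbon next to C5, the atom at which both bonds change, and it takes no part in those bonds. In the 3-furyl member this group is a five-membered ring with one oxygen atom, attached through a ring carbon that has no bond to that oxygen. In the phenyl member it is a six-membered ring of carbon atoms. Each product is a nitrile: the benzene ring has a cyano group on C5, with N1 as the end atom and no formal charges, and the neighbouring group stands where it stood.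

One set of geometries, from B3LYP-D3(BJ)/def2-SVP, serves both levels; the two barriers have the same kind of zero: the reactant at its lowest located minimum; gaps of 1.0 kcal/mol or less are left uncalled; the barriers are given in electronic energy, in the gas phase.

At B3LYP-D3(BJ)/def2-SVP one finds a barrier of 41.2 kcal/mol for the 3-furyl member and of 42.2 kcal/mol for the phenyl member: 1.0 kcal/mol apart, and so too close to call.

At B3LYP-D3(BJ)/def2-TZVP the calculation gives 38.6 kcal/mol for the 3-furyl member and 39.7 kcal/mol for the phenyl member; the gap is 1.1 kcal/mol, and the lower barrier is the 3-furyl member's.

Set against B3LYP-D3(BJ)/def2-SVP, B3LYP-D3(BJ)/def2-TZVP moves the 3-furyl member's barrier by -2.6 kcal/mol and the phenyl member's by -2.5 kcal/mol; the gap between the two, counted as the phenyl member's barrier less the 3-furyl member's, changes from +1.0 kcal/mol to +1.1 kcal/mol, by 0.1 kcal/mol.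

Over 134 counted pairs, made of 132 reactions of this class, the same change of level moves a barrier by 2.8 kcal/mol in the median and a pair's gap by 0.1 kcal/mol, sizes without sign; eight of ten gaps move by 0.2 kcal/mol or less; 17 of the pairs have a gap that is called at B3LYP-D3(BJ)/def2-SVP: at B3LYP-D3(BJ)/def2-TZVP the order is kept in 12 of these, turned round in none and too close to call in 5; this pair is among those counted.

With a further pair of the class in view, the estimate of the gap at B3LYP-D3(BJ)/def2-TZVP is the gap at B3LYP-D3(BJ)/def2-SVP, to within 0.2 kcal/mol in eight cases of ten; against a gap's 0.1 kcal/mol, a barrier's own median move is 2.8 kcal/mol: twice as much or more; what is counted is what the change of level does to a pair's gap, not the error of either level.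

This pair's gap moves by 0.1 kcal/mol, within the allowance of 0.2 kcal/mol; too close to call at B3LYP-D3(BJ)/def2-SVP, the pair's order is called at B3LYP-D3(BJ)/def2-TZVP: the 3-furyl member has the lower barrier.

How often such an estimate holds was counted on some computed cases of the class; for further cases it may hold less often.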